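Which bonds have to be made and broken in `C/[CH:3]=[CH:8]/[CH2:6][B:2](F)F>>C[C@H:3]([CH:8]=[CH2:6])[B:2](F)F`? The bond B2-C3 forms and the bond B2-C6 breaks. The boron atom holds one carbon neighbour on each side of the arrow, and that neighbour changes from C6 to C3.

The step drawn here, read from left to right, is a 1,3-borotropic shift of an allylboron compound.

What is the reactant? It is an open chain of four carbon atoms with boron at one end. Read along the chain, a methyl group comes to C3, C3 is doubly bonded to C8, C8 is singly bonded to the methylene carbon C6, and C6 carries B2. The double bond is drawn trans. Boron has three neighbours: C6 and two fluorine atoms.

What is the product? It holds the same atoms in a new arrangement. C3 now carries four different groups: the methyl group, a hydrogen atom, the boron atom and C8. It is drawn as a stereocentre with one defined configuration, and the reactant has no such centre. C8 is doubly bonded to C6, which has become a terminal methylene end. Boron again has three neighbours: C3 and the same two fluorine atoms.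

What happens to the carbon chain? C6-C8 rises to a double bond, and C8-C3 drops to a single bond. The three atoms C3, C8 and C6 stay linked in the same sequence, and the carbon skeleton is kept whole. The double bond changes its place in the chain, and the boron atom changes its place at the opposite end of that three-carbon unit.

What does each reacting atom bear? B2 bears the two fluorine atoms throughout. C3 bears the methyl group and one hydrogen atom. C8, in the middle, bears one hydrogen atom. C6 bears two hydrogen atoms. Boron therefore leaves a carbon that carries two hydrogen atoms and arrives at a carbon that carries the methyl group and one hydrogen atom.

How far a bond has come means the share that it has made of its change in Wiberg bond order between the path's two ends; energies are electronic, at B3LYP-D3(BJ)/def2-SVP, in the gas phase, counted from the minimum at the reactant end of the path. The step has a barrier of 32.2 kcal/mol and a reaction energy of +3.6 kcal/mol. At the saddle point B2-C3 measures 1.80 Å (bond order 0.55) and B2-C6 measures 1.85 Å (bond order 0.52).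

At the saddle point the two forming and breaking bonds have come 53% of their way on the mean; its class, 142 steps computed alike, has a median of 54%, with eight of ten from 50% to 59%: this step lies inside that span. Of these steps the half with a reaction energy of +4.5 kcal/mol or under has its saddle points at a median of 52%, the other half at 54%: in this class the bonds have come less far at the saddle points of the less uphill steps; this step is of the less uphill half. Beside two other classes computed alike, from the most downhill on, each with its median reaction energy and the median of how far the bonds have come at its saddle points: a 1,3-dipolar cycloaddition of a nitrile imine to a nitrile, 51 steps: -78.8 kcal/mol, 17%; a 6 pi electrocyclic ring closure, 176 steps: -22.7 kcal/mol, 40%; this step's class, 142 steps: +4.5 kcal/mol, 54%. Within 5 points of the median of this step's class: there lie eight of ten or more of its steps, and so much a next step of the class has to allow for; less far the less uphill that next step is.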